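`[H]/N=C/[C:2](=[CH2:3])[CH2:9][CH2:5][NH2:8]`

Six atoms make up the ring in which the bonds change at the saddle point: H8, N8, C5, C9, C2 and C3. The starting material is `[H]/N=C/C(=C)CCN`, written with labels as `[H]/N=C/[C:2](=[CH2:3])[CH2:9][CH2:5][NH2:8]`. It carries a primary amine at the end of a two-carbon chain, C9 and C5, and that chain hangs on C2, which is doubly bonded to the methylene end C3 and also bears the imine carbon.

Reading the drawn structures, the amine hydrogen H8 crosses over to the methylene end. C3-H8 forms. N8-H8 breaks. C9-C5 breaks, which splits the molecule in two. C5-N8 rises to a double bond, and the small fragment leaves as `C=N`. C9-C2 rises to a double bond, while C2-C3 drops to a single bond, so the alkene has moved over by one position and C3 ends as a methyl group in `[H]/N=C/[C:2](=[CH2:9])[CH3:3]`. The imine group at the other side of C2 is drawn the same in reactant and product.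

The saddle point and the minima on both sides of it were optimised at B3LYP-D3(BJ)/def2-SVP; every other level is a single point on those structures. Two things are open for somebody who wants to quote a number for this fragmentation. How high is the barrier at the geometry's own level? And what do the other levels make of it?

A word on bookkeeping comes before any energy: unless something else is named, an energy here is an electronic energy at B3LYP-D3(BJ)/def2-SVP in the gas phase, and a barrier is counted from the minimum at the reactant end of the path. For the transfer of H8 and the cleavage of the chain, the calculation finds a 43.9 kcal/mol barrier in electronic energy above the minimum at the reactant end of the path at B3LYP-D3(BJ)/def2-SVP in the gas phase. Leaving out the dispersion correction yields a 45.0 kcal/mol barrier in electronic energy above the minimum at the reactant end of the path at B3LYP/def2-SVP//B3LYP-D3(BJ)/def2-SVP in the gas phase. Next in the series stands a 49.6 kcal/mol barrier in electronic energy above the minimum at the reactant end of the path at M06-2X/def2-TZVP//B3LYP-D3(BJ)/def2-SVP in the gas phase. The final single point comes out as a 51.1 kcal/mol barrier in electronic energy above the minimum at the reactant end of the path at ωB97M-V/def2-TZVP//B3LYP-D3(BJ)/def2-SVP in the gas phase.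

Now the energy of the split into two fragments. The geometry's own level has a 12.0 kcal/mol reaction energy in electronic energy between the minima at the two ends of the path at B3LYP-D3(BJ)/def2-SVP in the gas phase. The other three levels give a 10.2 kcal/mol reaction energy in electronic energy between the minima at the two ends of the path at B3LYP/def2-SVP//B3LYP-D3(BJ)/def2-SVP in the gas phase, a 14.3 kcal/mol reaction energy in electronic energy between the minima at the two ends of the path at M06-2X/def2-TZVP//B3LYP-D3(BJ)/def2-SVP in the gas phase and a 13.8 kcal/mol reaction energy in electronic energy between the minima at the two ends of the path at ωB97M-V/def2-TZVP//B3LYP-D3(BJ)/def2-SVP in the gas phase.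

That leaves the shifts in the barrier against the geometry's own level, in the same order. As for the dispersion term, at B3LYP-D3(BJ)/def2-SVP, in electronic energy, the D3(BJ) dispersion term lowers the barrier, counted from the minimum at the reactant end of the path, by 1.1 kcal/mol. In electronic energy in the gas phase, the change from B3LYP-D3(BJ)/def2-SVP to M06-2X/def2-TZVP//B3LYP-D3(BJ)/def2-SVP raises the barrier, counted from the minimum at the reactant end of the path, by 5.8 kcal/mol. In electronic energy in the gas phase, the change from B3LYP-D3(BJ)/def2-SVP to ωB97M-V/def2-TZVP//B3LYP-D3(BJ)/def2-SVP raises the barrier, counted from the minimum at the reactant end of the path, by 7.2 kcal/mol.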